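A: Look at `COC[C:6]([S:5][CH2:2][CH:4]=[CH2:3])=[CH2:7]`. S5 is joined to the allylic methylene C2 on one side and to the vinylic carbon C6 on the other. C6 also carries the methoxymethyl group and the terminal methylene C7. The allyl part ends in the methylene C3.
B: And the product, `COC[C:6](=[S:5])[CH2:7][CH2:3][CH:4]=[CH2:2]`?
A: There C7 is bonded to C3, and S5 is bonded to C6 alone. So C7-C3 forms and S5-C2 breaks. C6-S5 rises to a double bond, and so does C2-C4. C7-C6 drops to a single bond, and so does C4-C3.
B: What shape do the reacting atoms take at the saddle point?
A: A ring of six atoms, a boat. That geometry and the minima on both sides were optimised at B3LYP-D3(BJ)/def2-SVP; every other level is a single point on those structures.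
B: Then my questions. How high is the barrier, and how does the number differ from level to level?
A: The convention comes before any energy: what follows is electronic energy at B3LYP-D3(BJ)/def2-SVP in the gas phase wherever nothing else is named, with each barrier counted from the reactant at its lowest located minimum.
B: Shifts before barriers, please. Begin with the dispersion term.
A: At B3LYP-D3(BJ)/def2-SVP, in electronic energy, the D3(BJ) dispersion term lowers the barrier, counted from the reactant at its lowest located minimum, by 2.0 kcal/mol.
B: And the other small basis set on offer?
A: Going from B3LYP-D3(BJ)/def2-SVP to B3LYP/6-31G(d)//B3LYP-D3(BJ)/def2-SVP, in electronic energy in the gas phase, moves the barrier, counted from the reactant at its lowest located minimum, by 0.4 kcal/mol, which counts as about the same (this shift includes the effect of dropping the dispersion correction).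
B: Now the triple-zeta basis set.
A: Going from B3LYP-D3(BJ)/def2-SVP to B3LYP-D3(BJ)/def2-TZVP//B3LYP-D3(BJ)/def2-SVP, in electronic energy in the gas phase, moves the barrier, counted from the reactant at its lowest located minimum, by 0.9 kcal/mol, which counts as about the same.
B: What does another functional do to the number?
A: Going from B3LYP-D3(BJ)/def2-SVP to PBE0-D3(BJ)/def2-SVP//B3LYP-D3(BJ)/def2-SVP, in electronic energy in the gas phase, raises the barrier, counted from the reactant at its lowest located minimum, by 1.9 kcal/mol.
B: One level remains.
A: Going from B3LYP-D3(BJ)/def2-SVP to ωB97M-V/def2-TZVP//B3LYP-D3(BJ)/def2-SVP, in electronic energy in the gas phase, raises the barrier, counted from the reactant at its lowest located minimum, by 7.3 kcal/mol.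
B: Now the barriers themselves, level by level.
A: For this saddle point, with the saddle point and the minima on both sides kept as optimised at B3LYP-D3(BJ)/def2-SVP, the barrier in electronic energy above the reactant at its lowest located minimum in the gas phase comes to 22.0 kcal/mol at B3LYP-D3(BJ)/def2-SVP, 22.4 kcal/mol at B3LYP/6-31G(d), 24.0 kcal/mol at B3LYP/def2-SVP, 22.9 kcal/mol at B3LYP-D3(BJ)/def2-TZVP, 23.9 kcal/mol at PBE0-D3(BJ)/def2-SVP and 29.4 kcal/mol at ωB97M-V/def2-TZVP.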